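`C=CC[N+:5](=[CH2:9])[O-:6].OC[C:4]#[CH:1]>>C=CC[N:5]1[CH2:9][C:4](CO)=[CH:1][O:6]1`

`C=CC[N+:5](=[CH2:9])[O-:6].C[C:4]#[CH:1]>>C=CC[N:5]1[CH2:9][C:4](C)=[CH:1][O:6]1`

The two reactions drawn here belong to one class: read from left to right, each is a 1,3-dipolar cycloaddition of a nitrone to an alkyne.

The single change between the two structures is the group on C4: a hydroxymethyl group in the hydroxymethyl member, a methyl group in the methyl member. That group belongs to the alkyne partner, which is propargyl alcohol in the hydroxymethyl member and propyne in the methyl member. The other alkyne carbon, C1, bears a hydrogen in both. The two members share the nitrone partner: N5 carries the formal positive charge, O6 the formal negative charge, C9 is a methylene end double-bonded to N5, and an allyl group stands on N5. In both reactions two bonds form, C9-C4 and O6-C1. C9-N5 drops to a single bond, and C4-C1, drawn triple in the alkyne, is drawn double in the product. No bond is drawn as breaking. The varied group sits directly on a reacting atom. C4 is one end of the new bond to C9. Each product is a neutral five-membered ring running through N5, C9, C4, C1 and O6, with the allyl group on N5 and the varied group on C4.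

The geometries come from the gas phase for both media; the barriers are told in electronic energy, all of them at B3LYP-D3(BJ)/def2-SVP; gaps of 1.0 kcal/mol or less are left uncalled; both members' barriers are counted from the separated molecules.

In the gas phase the calculation gives 7.2 kcal/mol for the hydroxymethyl member and 10.3 kcal/mol for the methyl member: the hydroxymethyl member has the lower one, by 3.1 kcal/mol.

The hydroxymethyl member's barrier stands at 8.9 kcal/mol and the methyl member's at 12.2 kcal/mol in a conductor-like polarizable continuum model of toluene; the gap is 3.3 kcal/mol, and the lower barrier is the hydroxymethyl member's.

Between the gas phase and the conductor-like model of toluene the two barriers move by +1.7 kcal/mol (the hydroxymethyl member) and +1.9 kcal/mol (the methyl member): the gap (the methyl member's barrier less the hydroxymethyl member's) goes from +3.1 kcal/mol to +3.3 kcal/mol and so moves by 0.2 kcal/mol.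

For the 266 pairs counted in this class, which 274 reactions make up, 2.2 kcal/mol is the median size of a barrier's move and 0.2 kcal/mol that of a gap's; eight of ten gaps move by 0.4 kcal/mol or less; among the 183 pairs with a called gap in the gas phase the order is the same in the conductor-like model of toluene for 173, the other way round for none and too close to call for 10; the count holds this pair too.

As for a further pair of this class, the gap in the gas phase stands for the gap in the conductor-like model of toluene, give or take 0.4 kcal/mol in eight cases of ten; a barrier by itself moves by 2.2 kcal/mol in the median, at least twice as far as a gap (0.2 kcal/mol); the 0.4 kcal/mol comes from the spread of the gaps' moves and holds nothing of the error of the continuum model.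

Worked on this pair: a move of 0.2 kcal/mol, within the 0.4 kcal/mol that eight of ten keep; the pair's order holds: the hydroxymethyl member has the lower barrier in the gas phase and in the conductor-like model of toluene.

How often such an estimate holds was counted on some computed cases of the class; for further cases it may hold less often.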